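Notes to myself on one step, as drawn: `Cl[C:5]#[N+:1][O-:8].O=C1C=C(Br)C(=O)[CH:3]=[CH:6]1>>O=C1C=C(Br)C(=O)[C@H:3]2[C:5](Cl)=[N:1][O:8][C@@H:6]12`.

The step drawn here, read from left to right, is a 1,3-dipolar cycloaddition of a nitrile oxide to an alkene.

Two bonds have to be made, C5-C3 and O8-C6, and the drawn structures show none broken outright. C5-N1 drops to a double bond, and C3-C6 drops to a single bond.

The first partner is a chloro nitrile oxide, `[O-:8][N+:1]#[C:5]Cl`. Its reacting chain has three atoms: C5, N1 and O8. C5 bears chlorine and is triple-bonded to N1. N1 carries the formal positive charge. O8 is bonded to N1 alone and carries the formal negative charge.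

The second partner is a bromobenzoquinone, `O=C1[CH:6]=[CH:3]C(=O)C(Br)=C1`: a six-membered carbon ring with two carbonyl groups opposite each other and two carbon-carbon double bonds. The double bond with the bromine has no labels and is drawn unchanged in the product. The other double bond is C3-C6. C3 and C6 each bear one hydrogen and are each bonded to a carbonyl carbon.

The two ends of C3-C6 are distinct. The carbonyl carbon on C3 has the bromine-bearing carbon as its other ring neighbour, while the one on C6 has a hydrogen-bearing carbon there. As drawn, the chlorine-bearing C5 goes to C3, and O8 goes to C6. At the saddle point, C3, C5, N1, O8 and C6 form a ring of five atoms.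

The product has a new ring through those same atoms, fused to the carbon ring along C3-C6. C5 bears chlorine, C3 and C6 are stereocentres with one hydrogen each, and N1 and O8 carry no formal charge.

Gas phase, electronic energies, barriers from the complex of the two partners; the geometries come from B3LYP-D3(BJ)/def2-SVP. The two molecules first bind to a complex that lies 8.7 kcal/mol below them at B3LYP-D3(BJ)/def2-SVP; from the separated molecules the saddle point stands at 1.0 kcal/mol: the barriers here count from the complex, where the climb starts. Keep basis-set superposition in mind: with a double-zeta basis, partners that sit close use each other's basis functions, so the complex and the saddle point both come out a few kcal/mol too low relative to the separated molecules. At B3LYP-D3(BJ)/def2-SVP this step's barrier is 9.7 kcal/mol, at B3LYP-D3(BJ)/def2-TZVP 10.3 kcal/mol: a move by +0.6 kcal/mol. Of its class 1,474 steps are computed alike: for them that move has a median of +0.7 kcal/mol, and eight of ten lie between +0.1 kcal/mol and +1.2 kcal/mol: this step lies inside that span. A next step of this class computed alike: its barrier at B3LYP-D3(BJ)/def2-SVP plus the class's median, give or take 0.6 kcal/mol, is what to expect at B3LYP-D3(BJ)/def2-TZVP: it held in eight of ten or more of these steps. For this step the sum is 10.4 kcal/mol and the barrier at B3LYP-D3(BJ)/def2-TZVP 10.3 kcal/mol: 0.1 kcal/mol apart, within the allowance; with nothing added the two barriers lie 0.6 kcal/mol apart; this step is itself among the 1,474 steps counted.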